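I start with what is drawn. The reactant is `C/[C:8](O)=[C:2](/O)[C:7](=[O:1])[NH2:9]`. C8 carries a methyl group and a hydroxyl group. C2 carries a hydroxyl group and is joined to both C8 and C7. C7 is the amide carbon, bonded to O1 and to the amino nitrogen N9. The product is `C[C@@:8](O)([C:2](O)=[C:7]=[O:1])[NH2:9]`. There N9 sits on C8, beside the methyl and hydroxyl groups, and C7 keeps only C2 and O1.

Now I list the bond changes. C8-N9 forms. C7-N9 breaks. C2-C8 drops to a single bond. C2-C7 rises to a double bond. The amino group moves from one end of a three-carbon chain to the other. The reacting atoms C8, C2, C7 and N9 make a ring of four atoms at the transition state.

What would one expect from the structures alone? The forecaster reasoned that the nitrogen lone pair is tied up with the carbonyl group and would attack poorly. It reasoned that the product would be much less stable than the reactant. It thought that a four-membered arrangement with N9 bridging would overlap badly, so the climb should be very costly. On the sequence, the forecaster pictured C8 as the natural site for the lone pair. It expected the new contact to shorten while the old bond stayed intact, and it expected the old bond to let go only afterwards. The forecaster argued that a high-lying product should put the transition state late. It inferred that addition followed by cleavage would give a path in two stages.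

Now I walk the path. I need two conventions. For bonds, charges are IAO charges and bond orders are Wiberg bond orders in the IAO basis. For energies, unless something else is named, an energy here is an electronic energy at B3LYP-D3(BJ)/def2-SVP in the gas phase, and a barrier is counted from the minimum at the reactant end of the path.

I look at the two bonds to nitrogen at a point near the start of the stretch: 26% into the stretch of the path in which the bonds change, the electronic energy at B3LYP-D3(BJ)/def2-SVP in the gas phase stands at 47.0 kcal/mol above the minimum at the reactant end of the path; C8-N9 is 2.25 Å long (bond order 0.16), C7-N9 is 1.46 Å long (0.97).

Where is the top? The calculation says that the transition state comes at 44% of the stretch of the path in which the bonds change. On its position, the blind forecast that the transition state would be late does not hold: judged by how far the bond changes have come, the transition state is early.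

How high is it? The calculation gives a barrier of 55.1 kcal/mol in electronic energy above the minimum at the reactant end of the path at B3LYP-D3(BJ)/def2-SVP in the gas phase. A second level on the same geometry gives a barrier of 54.7 kcal/mol in electronic energy above the minimum at the reactant end of the path at ωB97M-V/def2-TZVP//B3LYP-D3(BJ)/def2-SVP in the gas phase. On the height, the blind forecast of 58.0 kcal/mol for the barrier in electronic energy above the minimum at the reactant end of the path at B3LYP-D3(BJ)/def2-SVP in the gas phase came out 2.9 kcal/mol too high.

Next I want the two bonds to nitrogen one by one. For the new bond, C8-N9 is half changed at 46% of the stretch of the path in which the bonds change. For the old bond, C7-N9 is half changed at 59% of that stretch. On the sequence, the blind forecast that C8-N9 would change before C7-N9 along the path has the numbers leaning its way: they put C8-N9 ahead, though not by enough on every measure for a firm call.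

I move on past the top and look at the same two bonds again, and at the energy: 75% into the stretch of the path in which the bonds change, the electronic energy at B3LYP-D3(BJ)/def2-SVP in the gas phase stands at 40.2 kcal/mol above the minimum at the reactant end of the path; C8-N9 is 1.50 Å long (bond order 0.91), C7-N9 is 1.94 Å long (0.36).

One question is left, the shape of the whole path. Here the blind forecast that the path would run in two stages does not hold: the path runs in one stage.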